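This case is best discussed from the position of a forecaster who could see the structures, the bonds that change, the level and the medium, and no number of the calculation. What it saw was the step `FC(F)(F)C1(C(F)(F)F)C[C:8](=[S:1])C1.C[C:7](=[O:9])[O:5][OH:2]>>FC(F)(F)C1(C(F)(F)F)C[C:8](=[S:1]=[O:2])C1.C[C:7]([OH:9])=[O:5]`.

As drawn, from left to right, this step is an oxidation of a thiocarbonyl compound at sulfur to a sulfine (a thiocarbonyl oxide) by a peracid.

In the terms used from here on, partner A is `FC(F)(F)C1(C(F)(F)F)C[C:8](=[S:1])C1`, which bears S1 and C8, and partner B is `C[C:7](=[O:9])[O:5][OH:2]`, which bears O2, O5, H2, C7 and O9. Partner A is a four-membered carbocycle with two trifluoromethyl groups on one ring carbon. C8 stands across the ring from that carbon and carries S1 by a double bond. Read along partner B, H2 sits on O2, O2 on O5 and O5 on C7, and C7 carries O9 as its carbonyl oxygen and also a methyl group. As drawn, S1-O2 and H2-O9 form, while O2-H2 and O2-O5 break. In the same drawing, O5-C7 rises to a double bond and C7-O9 drops to a single bond.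

The forecaster pictured S1 attacking the outer peroxide oxygen O2 along the axis of the peroxide bond. H2 would pass to O9 in the same cyclic event. The forecaster reasoned that a soft, strongly nucleophilic sulfur should make this attack easy. The two trifluoromethyl groups should withdraw electron density inductively, but they should leave the reactivity of the thiocarbonyl group in place. The forecaster argued that the step should release a great deal of energy. An oxygen transfer of that kind should pass through an early transition state. It expected O2-O5 to be stretched only in part. H2 should still stand essentially on O2, and its contact with O9 should remain weak.

Energies come next. From here on, unless something else is named, an energy here is an electronic energy at ωB97M-V/def2-TZVP on geometries from B3LYP-D3(BJ)/def2-SVP in the gas phase and a barrier is counted from the separated molecules. Between the two ends of the step, the calculation places a -45.2 kcal/mol reaction energy at ωB97M-V/def2-TZVP//B3LYP-D3(BJ)/def2-SVP in the gas phase, in electronic energy, between the separate, relaxed molecules of the two sides.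

The saddle point can be taken apart into the two partners and the interaction between them. The 0.5 kcal/mol of electronic energy to distort partner A, the 30.7 kcal/mol of electronic energy to distort partner B and the electronic interaction energy of -22.6 kcal/mol between them add up to the barrier of 8.6 kcal/mol in electronic energy above the separated molecules at B3LYP-D3(BJ)/def2-SVP in the gas phase.

The surrounding medium offers a further probe of that saddle point. In one continuum treatment, the barrier, counted from the separated molecules, falls by 2.3 kcal/mol on the way from the gas phase into a conductor-like polarizable continuum model of acetonitrile, at B3LYP-D3(BJ)/def2-SVP, in electronic energy. In a second, the barrier, counted from the separated molecules, moves by 0.2 kcal/mol on the way from the gas phase into the SMD (solvation model based on density) continuum model of acetonitrile, at B3LYP-D3(BJ)/def2-SVP, in electronic energy: the two values count as about the same.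

The choice of functional and basis set remains to be examined, back in the gas phase. In the computed series, the barrier in electronic energy above the separated molecules in the gas phase, always with the saddle point and the minima on both sides as optimised at B3LYP-D3(BJ)/def2-SVP, comes to 8.6 kcal/mol at B3LYP-D3(BJ)/def2-SVP, 9.1 kcal/mol at B3LYP-D3(BJ)/6-31G(d), 23.1 kcal/mol at M06-2X/6-31G(d), 12.4 kcal/mol at PBE0-D3(BJ)/def2-SVP and 19.1 kcal/mol at ωB97M-V/def2-TZVP.

The blind forecast of 11.0 kcal/mol for the barrier in electronic energy above the separated molecules at ωB97M-V/def2-TZVP//B3LYP-D3(BJ)/def2-SVP in the gas phase lies 8.1 kcal/mol under the calculated value.

The geometry of the saddle point is the next question, beginning with the peroxide bond. The optimised structures have O2-O5 measuring 1.43 Å at the reactant end of the path and O2-O5 measuring 1.88 Å at the transition state.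

The forecast of 1.85 Å for O2-O5 is 0.03 Å shorter than the calculated value and counts as a hit.

The proton's destination comes next. The acid formed has H2-O9 measuring 1.00 Å at the product end of the path, and the saddle point has H2-O9 measuring 1.60 Å at the transition state.

The forecast of 1.80 Å for H2-O9 is 0.20 Å longer than the calculated value.

On the proton's side of the transfer, O2-H2 at the transition state, 1.02 Å, is shorter than H2-O9, 1.60 Å. The new sulfur-oxygen contact shows S1-O2 measuring 2.08 Å at the transition state, set beside S1-O2 measuring 1.52 Å at the product end of the path.

Lengths alone leave the electronic picture open, and by bond order is meant the Wiberg bond order in the IAO basis, by charge the IAO charge, at B3LYP-D3(BJ)/def2-SVP. Across the two partners, partner A has given up 0.47 e of charge at the transition state, and partner B has taken up 0.47 e of charge at the transition state. Atom by atom, the calculation pairs S1 with a charge of 0.00 e at the reactant end of the path with S1 with a charge of 0.33 e at the transition state. For the departing peroxide oxygen, it pairs O5 with a charge of -0.16 e at the reactant end of the path with O5 with a charge of -0.37 e at the transition state.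

The two bonds being made show an S1-O2 bond order of 0.51 and an H2-O9 bond order of 0.17. The two being broken show an O2-H2 bond order of 0.69 and an O2-O5 bond order of 0.46.

How far each bond has come can be stated directly. S1-O2 has made 42% of its change in bond order, and O2-O5 has made 53% of its change in bond order. For the two bonds to H2, H2-O9 has made 17% of its change in bond order, and O2-H2 has made 10% of its change in bond order. On average the four forming and breaking bonds stand at 31% of their change in bond order, with a synchronicity of 0.63 at the transition state. Along the path the bonds change in one stage.

The blind forecast that the transition state would be early holds: this is an early transition state.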